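How far along its path does the saddle point of this step lie, and does that go with the other steps of its kind?

Let us begin at the reactant end of the path, before any bond has started to change. The reaction as drawn is `c1ccc([C:3]2=[N:5][C@@H:8](c3ccco3)[CH2:7]2)cc1>>c1ccc([C:3](/[N:5]=[CH:8]\c2ccco2)=[CH2:7])cc1`. The step drawn here, read from left to right, is a four-electron ring opening of a 1-azetine.

Take the reactant atom by atom. It holds a four-membered ring of C3, N5, C8 and C7, with one double bond in that ring, the one between C3 and N5. Going round from there, N5 is joined to C8 by a single bond, C8 to C7 by a single bond, and C7 to C3 by a single bond. Two of these ring atoms bear the groups of the molecule. C3, the carbon of the double bond, carries a phenyl ring. C8, the carbon on the other side of N5, carries one hydrogen and a furan ring, joined through the furan carbon next to the furan oxygen. C8 is also the stereocentre of the reactant. C7 carries two hydrogens and is a methylene group between C3 and C8.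

Now the product. These four atoms form an open chain in the sequence C7, C3, N5, C8, with a double bond at each end of the chain. The phenyl ring is still on C3, which now stands inside the chain. The furan ring is still on C8, which keeps its one hydrogen. C7 is now a methylene end with its two hydrogens.

Laying the two structures side by side gives the changes. C7-C8 breaks, and that is the one bond lost. The other three changes are changes of order in bonds already present. C7-C3 rises to a double bond. N5-C8 rises to a double bond. C3-N5 drops to a single bond. All four bonds of the ring therefore change in this one step. The phenyl ring and the furan ring keep all their bonds as drawn. C8, which bears the furan ring, is a carbon of the breaking bond, and C3, which bears the phenyl ring, is the neighbour of C7, the other carbon of that bond.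

Counted from the minimum at the reactant end of the path, the energies are electronic, at B3LYP-D3(BJ)/def2-SVP in the gas phase; how far a bond has come is measured by the share made of its change in Wiberg bond order from end to end of the path. This step's barrier is 34.5 kcal/mol and its reaction energy -5.7 kcal/mol. The saddle point has C7-C8 at 2.17 Å (bond order 0.50). There the breaking bond has come 49% of its way; in its class, 284 steps computed alike, the median is 46% and eight of ten lie between 44% and 50%: this step lies at the upper edge of that span, within a point of its end. Up to a reaction energy of -6.2 kcal/mol, their median, these steps make up the more downhill half, with saddle points at a median of 45%; the other half at 47%: in this class the bonds have come less far at the saddle points of the more downhill steps; this step is of the less downhill half. Three classes computed alike, in the order of their median reaction energies, each with that median and with the median of how far the bonds have come at its saddle points: a 1,3-dipolar cycloaddition of an azomethine imine to an alkyne, 57 steps: -58.7 kcal/mol, 24%; a transfer of two hydrogens from an amine borane to a carbonyl group, 97 steps: -15.3 kcal/mol, 38%; this step's class, 284 steps: -6.2 kcal/mol, 46%. Within 4 points of the median of this step's class: there lie eight of ten or more of its steps, and so much a next step of the class has to allow for; less far the more downhill that next step is.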